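Which bonds change in `COC(=O)[C:5](C(C)=O)=[N+:2]=[N-:7].C1[CH:4]=[CH:1]1>>COC(=O)[C@@:5]1(C(C)=O)[N:2]=[N:7][C@@H:1]2C[C@H:4]12`, and how high is the barrier of that step?

Start with the bonds. C5-C4 and N7-C1 are the two that form. Nothing breaks outright in this step. C5-N2 drops to a single bond, and C4-C1 drops to a single bond as well. N2-N7 is drawn as a double bond on both sides of the arrow.

Now take the drawing of each partner in turn. One partner, `COC(=O)[C:5](=[N+:2]=[N-:7])C(C)=O`, is a diazo compound. Its carbon C5 holds a methyl ester group and an acetyl group, and C5 is joined by a double bond to N2, which is joined by a double bond to the terminal atom N7. As drawn, N2 bears a formal positive charge and N7 a formal negative charge. The other partner, `[CH:1]1=[CH:4]C1`, is cyclopropene: a ring of three carbons, with C4 and C1 joined by the double bond and a methylene group closing the ring.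

Next, follow the atoms. C5 and N7 are the two ends of the chain C5, N2, N7, and C4 and C1 are the two ends of the double bond. Each end of the chain meets one end of the double bond: C5 goes to C4, and N7 goes to C1.

The product `COC(=O)[C@@:5]1(C(C)=O)[N:2]=[N:7][C@@H:1]2C[C@@H:4]21` therefore has a ring of five atoms, C5, N2, N7, C1 and C4. C4 and C1 also belong to the ring of three carbons, which keeps its methylene group, and each of them keeps its one hydrogen. C5 now has four single bonds: to N2, to C4, to the ester carbon and to the acetyl carbon. The ester group and the acetyl group stand on C5 on both sides of the arrow. N2 and N7 are neutral in the product as drawn, with their double bond inside the new ring.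

C5-C4 and N7-C1 form in the same step, and at the saddle point of that step the reacting atoms C5, N2, N7, C1 and C4 form a ring of five atoms. How high is that saddle point?

Each number in a solvent rests on single points at the gas-phase geometries, in electronic energy at B3LYP-D3(BJ)/def2-SVP, and is set against the gas phase; the barrier is counted from the complex of the two partners; up to 0.5 kcal/mol counts as about the same. For this step the calculation finds a barrier of 15.6 kcal/mol in the gas phase. The conductor-like model raises the barrier by 0.2 kcal/mol in acetonitrile and raises it by 0.2 kcal/mol in toluene: both count as about the same as in the gas phase. SMD lowers the barrier by 0.1 kcal/mol in acetonitrile and raises it by 0.1 kcal/mol in toluene: both count as about the same as in the gas phase. For each solvent the two continuum models, the conductor-like one and SMD, give barriers within 0.5 kcal/mol of each other. Charges are IAO charges. The labelled atoms are C5, N2 and N7 of the diazo unit and C4 and C1 of the ring double bond as drawn; at them C5-C4 and N7-C1 form, C5-N2 and C4-C1 drop to a single bond, and N2-N7 is drawn double on both sides. At the transition state the labelled atoms bear 0.17 e less charge, signs aside, than at the reactant end of the path. Of every 100 steps computed alike whose labelled atoms bear over 0.10 e less charge, signs aside, at the transition state, acetonitrile in the conductor-like model lowers the barrier in 31, leaves it about the same in 36 and raises it in 33: this step is one of the 36 with about the same barrier; in SMD acetonitrile leaves this step's barrier about the same.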